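A: What has to happen for a methyl group to leave one carbon and turn up on the aldehyde carbon two atoms away? The reactant is `C[CH:6]([CH3:4])[CH:2](N)[CH:7]=O`, and the whole step reads `C[CH:6]([CH3:4])[CH:2](N)[CH:7]=O>>C/[CH:6]=[CH:2]\N.O=[CH:7][CH3:4]`.

B: Read the bonds off for me.

A: C6 carries two methyl groups, one of them C4. C6 is bonded to C2, which bears the amino group and the formyl carbon C7. In the products, C4 sits on C7 as acetaldehyde, `[CH3:4][CH:7]=O`, and what remains is the enamine `C/[CH:6]=[CH:2]\N`. So C4-C7 forms, while C2-C7 breaks and C6-C4 breaks. C2-C6 rises to a double bond.

B: Four carbons, then, each one bonded to the next in one drawing or the other.

A: Yes, the reacting atoms C4, C7, C2 and C6 close a ring of four atoms at the saddle point.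

B: How do the three distances stand there?

A: The geometry shows 1.91 Å for C4-C7 and 1.66 Å for C2-C7 and 2.32 Å for C6-C4 at the transition state.

B: Distances alone do not tell me how much bonding remains. What measure do you use?

A: For that, charges are IAO charges and bond orders are Wiberg bond orders in the IAO basis, at B3LYP-D3(BJ)/def2-SVP on the data set's geometries. By this measure the bond order of C6-C4 at the transition state, 0.28, is smaller than that of C2-C7, 0.70.

B: And as a share of each bond's own change between the two sides?

A: For the two breaking bonds, C6-C4 has made 73% of its change in bond order at the transition state, and C2-C7 has made 27% of its change in bond order. For the new one, C4-C7 has made 54% of its change in bond order.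

B: How does the formyl carbon's old bond compare with the two bonds of the methyl group?

A: C6-C4 is further along than C2-C7 at the transition state, and at the transition state, C2-C7 is less advanced than C4-C7.

B: What of the bond between C2 and C6?

A: The calculation gives a C2-C6 bond order of 1.15 at the transition state.

B: A methyl carbon held between two partners: does it carry charge?

A: The calculation puts -0.47 e on C4, beside 0.22 e on C7.

B: Does the saddle point look like either side overall?

A: On the average, the three forming and breaking bonds have made 51% of their change in bond order on average, and this is a central transition state.

B: Now the energies. State the convention before any number.

A: Throughout, barriers are counted from the reactant as the data set optimised it on its own; unless something else is named they are given in electronic energy, in the gas phase, at B3LYP-D3/TZVP. The energies are the RGD1 data set's own, at B3LYP-D3/TZVP; the set assigned the saddle point to this reaction with a trained classifier and reports no path followed from it at a DFT level; bond orders and charges are ours, at B3LYP-D3(BJ)/def2-SVP on the data set's geometries.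

B: How high is the climb?

A: The calculation gives a barrier in electronic energy at B3LYP-D3/TZVP in the gas phase (above the reactant as the data set optimised it on its own) that comes to 85.7 kcal/mol.

B: And how do the two sides compare?

A: The calculation gives a reaction energy of 16.5 kcal/mol in electronic energy at B3LYP-D3/TZVP in the gas phase (between the molecules of the two sides, each as the data set optimised it on its own).

B: The way back?

A: For the back reaction the calculation gives a 69.3 kcal/mol reverse barrier in electronic energy at B3LYP-D3/TZVP in the gas phase (above the separate products, each as the data set optimised it on its own).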